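Bonds to make, bonds to break: read them off `C1CC([C:5]([CH:6]=[C:2]=[O:7])=[O:10])C1.C[C:1]#[CH:9]>>C[c:1]1[o:10][c:5](C2CCC2)[cH:6][c:2](=[O:7])[cH:9]1`. As drawn, from left to right, this step is a [4+2] cycloaddition of an alpha-oxoketene with an alkyne to a 4H-pyran-4-one. Two bonds form, O10-C1 and C2-C9, and none breaks outright.

What are you looking at on the left? The alpha-oxoketene carries a cyclobutane ring, and one carbon of that ring is bonded to C5. C5 holds O10 by a double bond and is joined to C6 by a single bond. C6 bears one hydrogen and a double bond to C2, and C2 has a second double bond, to O7. Neither C5 nor C2 carries a hydrogen. Now the alkyne: C1 and C9 share a triple bond, C1 carries a methyl group, and C9 carries one hydrogen.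

Which atoms meet? O10 bonds to C1, the end of the alkyne with the methyl group, and C2 bonds to C9, the end with the hydrogen. And what happens to the bonds in between? O10-C5 drops to a single bond, C5-C6 rises to a double bond, and C6-C2 drops to a single bond. C1-C9, a triple bond in the alkyne, is a double bond in the product.

What do you have at the end? A new ring of six atoms, C1, O10, C5, C6, C2 and C9, with O10 as its one ring oxygen. C1 bears the methyl group, C5 the cyclobutane ring, C2 the oxygen O7 outside the ring, and C6 and C9 one hydrogen each.

B3LYP-D3(BJ)/def2-SVP, gas phase, for energies, geometries and harmonic frequencies alike; in this class two molecules meet at the saddle point, and both barriers count from the separated molecules. Zero-point energy is what a molecule's vibrations keep at absolute zero; a barrier takes in its change from starting point to saddle point. In electronic energy 12.1 kcal/mol, with zero-point energy 13.2 kcal/mol: this reaction's correction comes to +1.1 kcal/mol. Four in five of 239 counted reactions of the class show a correction from +0.7 kcal/mol to +1.3 kcal/mol, median +1.0 kcal/mol. Adding 1.0 kcal/mol to the electronic barrier of each of these reactions gave the one with zero-point energy to within 0.3 kcal/mol in at least four cases in five: the margin to keep. Here: 12.1 kcal/mol plus 1.0 kcal/mol makes 13.1 kcal/mol, against 13.2 kcal/mol computed: 0.1 kcal/mol apart, inside the margin. This step's electronic barrier is better taken from ωB97M-V/def2-TZVP, which on the same geometries gives 19.8 kcal/mol.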